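Looking at `c1ccn(c(c1)=O)[C@H]1[C@H:7](O)C(C)(c2cc(C(F)(F)F)ccc21)C.C1(=O)[N:5](C(c2ccccc21)=O)[O:2]>>c1(cc2c([C@@H](n3ccccc3=O)[C:7](C2(C)C)O)cc1)C(F)(F)F.C1(=O)c2c(C(=O)[N:5]1[OH:2])cccc2`, the forecaster thought first of the hydroxyl group on C7. Its lone pairs should weaken the bond being cut and should stabilise the developing radical. Read left to right, the step is a hydrogen atom transfer to the phthalimide N-oxyl radical. The forecaster was shown the drawings, the bonds that change, the method and what was asked, and no number.

The substrate carries a trifluoromethyl group on its benzene ring, two methyl groups on one neighbour of C7, and a pyridone nitrogen on the other neighbour of C7. The forecaster expected those two methyl groups to get in the way of the flat oxyl as it approached. It reasoned that the pyridone nitrogen and the trifluoromethyl group would make H7 slightly less hydridic. The polar help from the electrophilic oxyl should therefore be limited.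

The forecaster argued that the new oxygen-hydrogen bond would be somewhat weaker than a typical carbon-hydrogen bond next to a hydroxyl group. That should make the transition state slightly late, with H7 a little closer to O2 than to C7.

For the barrier, the forecaster began with the electronic barrier that it thought usual for this oxyl. It assumed that lost zero-point energy in the stretching mode would lower that figure. Tightening of the soft modes should add a little back. The entropy penalty should be small for two partners lying together. The forecaster concluded with one figure in free energy.

For what follows, gas-phase free energy (low modes treated after Grimme, at 298 K and 1 atm) is meant, measured from the complex of the two partners. Structures and energies come from a neural network potential named OrbMol v2. The potential was trained to match ωB97M-V with def2-TZVPD. A small network trained on like steps at the potential's target DFT level corrected the electronic energies.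

The substrate carries C7-H7 at 1.10 Å at the reactant end. The saddle point shows C7-H7 at 1.31 Å. The guess of 1.29 Å for C7-H7 is 0.02 Å shorter than the calculated value. On the oxygen side, the same structure has H7-O2 measuring 1.28 Å at the transition state. The guess of 1.23 Å for H7-O2 is 0.05 Å shorter than the calculated value. The new bond appears as H7-O2 at 0.98 Å at the product end. On the imide side, the calculation shows an N5-O2 distance of 1.25 Å at the start of the path, N5-O2 at 1.33 Å in the transition state and N5-O2 at 1.37 Å at the product end.

Next comes an energy of reaction of 9.2 kcal/mol, between the two end minima, the products lying together as one complex. Then the question of how high the step stands: the computation finds a barrier that comes to 19.9 kcal/mol. The blind forecast of 12.0 kcal/mol for the barrier lies 7.9 kcal/mol under the calculated value. A single arrangement and conformer of the partners was followed, and a lower one is not ruled out. The correction enters the electronic energy only, and the thermal terms are the potential's own.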